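Bonds to sort out in `C[C@@:5]1(c2cccc(F)c2)[CH:1]=[CH:4][O:8]1>>C/[C:5](c1cccc(F)c1)=[CH:1]/[CH:4]=[O:8]`: O8-C5 breaks, C1-C5 rises to a double bond, O8-C4 rises to a double bond, and C4-C1 drops to a single bond. The reactant holds a four-membered ring of C5, C1, C4 and O8, with a methyl group and a fluorophenyl group on C5. Breaking O8-C5 opens that ring, so the product is an open chain with C5 doubly bonded to C1 and C4 doubly bonded to O8.

The step drawn here, read from left to right, is a four-electron ring opening of a 2H-oxete.

Where the geometries come from: the saddle point and the minima on both sides were optimised at B3LYP-D3(BJ)/def2-SVP, and every other level here is a single point on those geometries. Open questions for this step: how high is the barrier at the level that produced the geometries? What does each single-point level give for this saddle point? How far from the geometry's own number does each one land, and in which direction? What does the reaction energy come to at each level?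

What follows is electronic energy at B3LYP-D3(BJ)/def2-SVP in the gas phase wherever nothing else is named, with each barrier counted from the reactant at its lowest located minimum.

The ring opening takes a 21.9 kcal/mol barrier in electronic energy above the reactant at its lowest located minimum at B3LYP-D3(BJ)/def2-SVP in the gas phase. The single points begin with a 20.8 kcal/mol barrier in electronic energy above the reactant at its lowest located minimum at B3LYP-D3(BJ)/6-31G(d)//B3LYP-D3(BJ)/def2-SVP in the gas phase. Next stands a 29.3 kcal/mol barrier in electronic energy above the reactant at its lowest located minimum at M06-2X/def2-TZVP//B3LYP-D3(BJ)/def2-SVP in the gas phase. Then comes a 26.5 kcal/mol barrier in electronic energy above the reactant at its lowest located minimum at ωB97M-V/def2-TZVP//B3LYP-D3(BJ)/def2-SVP in the gas phase. The set closes with a 25.7 kcal/mol barrier in electronic energy above the reactant at its lowest located minimum at ωB97X-D/6-311+G(d,p)//B3LYP-D3(BJ)/def2-SVP in the gas phase.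

Now the other end of the step. Going from `C[C@@]1(c2cccc(F)c2)C=CO1` to `C/C(=C/C=O)c1cccc(F)c1`, the calculation arrives at a -28.3 kcal/mol reaction energy in electronic energy between the separate, relaxed molecules of the two sides at B3LYP-D3(BJ)/def2-SVP in the gas phase. In the same order, the single points begin with a -29.3 kcal/mol reaction energy in electronic energy between the separate, relaxed molecules of the two sides at B3LYP-D3(BJ)/6-31G(d)//B3LYP-D3(BJ)/def2-SVP in the gas phase. Next stands a -24.5 kcal/mol reaction energy in electronic energy between the separate, relaxed molecules of the two sides at M06-2X/def2-TZVP//B3LYP-D3(BJ)/def2-SVP in the gas phase. Then comes a -23.9 kcal/mol reaction energy in electronic energy between the separate, relaxed molecules of the two sides at ωB97M-V/def2-TZVP//B3LYP-D3(BJ)/def2-SVP in the gas phase. The set closes with a -26.4 kcal/mol reaction energy in electronic energy between the separate, relaxed molecules of the two sides at ωB97X-D/6-311+G(d,p)//B3LYP-D3(BJ)/def2-SVP in the gas phase.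

Now the shifts against the geometry's own level, in the same order. To begin with, going from B3LYP-D3(BJ)/def2-SVP to B3LYP-D3(BJ)/6-31G(d)//B3LYP-D3(BJ)/def2-SVP, in electronic energy in the gas phase, lowers the barrier, counted from the reactant at its lowest located minimum, by 1.1 kcal/mol. Second in line, going from B3LYP-D3(BJ)/def2-SVP to M06-2X/def2-TZVP//B3LYP-D3(BJ)/def2-SVP, in electronic energy in the gas phase, raises the barrier, counted from the reactant at its lowest located minimum, by 7.4 kcal/mol. Third, going from B3LYP-D3(BJ)/def2-SVP to ωB97M-V/def2-TZVP//B3LYP-D3(BJ)/def2-SVP, in electronic energy in the gas phase, raises the barrier, counted from the reactant at its lowest located minimum, by 4.6 kcal/mol. And for the remaining single point, going from B3LYP-D3(BJ)/def2-SVP to ωB97X-D/6-311+G(d,p)//B3LYP-D3(BJ)/def2-SVP, in electronic energy in the gas phase, raises the barrier, counted from the reactant at its lowest located minimum, by 3.8 kcal/mol.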